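At what point of its path does the saddle point of `FC(F)(F)c1cccc([C@H:3]2[CH:4]=[CH:9][O:5]2)c1>>FC(F)(F)c1cccc(/[CH:3]=[CH:4]/[CH:9]=[O:5])c1` lie, and where does that place this step among the steps of its class?

The groups at the reacting atoms can be read straight from the drawing. C3 bears one hydrogen and an aryl ring, and that ring carries a trifluoromethyl group meta to C3. C3 is also the one stereocentre of the reactant, drawn with a defined configuration. C4, the neighbour of C3, bears one hydrogen. C9, the neighbour of O5, bears one hydrogen as well. O5 bears no group and is bonded to C3 and C9 alone. So the one substituent other than hydrogen stands on C3. The reactant holds a four-membered ring of three carbons and one oxygen, with one carbon-carbon double bond in it. The product has an open chain of three carbons, with an aldehyde at one end and the aryl ring at the other, and its carbon-carbon double bond is drawn trans.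

The step drawn here, read from left to right, is a four-electron ring opening of a 2H-oxete.

Reactant and product are isomers: no atom enters or leaves. O5-C3 breaks, and no new bond forms between atoms that were unbonded. O5-C9 rises to a double bond. The carbon C9 is then the aldehyde carbon, and O5 is its carbonyl oxygen. C4-C3 rises to a double bond. C9-C4 drops to a single bond. The atoms O5, C9, C4 and C3 stay linked in that sequence in the product, now as an open chain. The hydrogens on C3, C4 and C9 stay where they are, and C3 remains bonded to the aryl ring. The aryl ring and the trifluoromethyl group keep all their bonds. The product has no stereocentre, as C3 is now a carbon of the trans double bond.

A bond's progress is the share made of its change in Wiberg bond order from end to end of the path; the energies, electronic, in the gas phase, at B3LYP-D3(BJ)/def2-SVP, count from the minimum at the reactant end of the path. The step has a barrier of 17.5 kcal/mol and a reaction energy of -32.7 kcal/mol. The saddle point has O5-C3 at 1.97 Å (bond order 0.51). The 209 steps of its class, computed alike, have a median of 48% for how far the breaking bond has come at the saddle point, and eight of ten lie between 45% and 57%; here it is 48%: this step lies inside that span. Of these steps the half with a reaction energy of -27.6 kcal/mol or under has its saddle points at a median of 48%, the other half at 50%: 2 points apart, the more downhill half the less far along, but step by step the tie is weak (a correlation of +0.23 between reaction energy and progress; under +0.50): in this class the two halves do not part clearly; this step is of the more downhill half. Its class beside two others computed alike, in the order of their median reaction energies; each gives that median and the median of how far the bonds have come at the saddle points: a diimide reduction of an alkene, 222 steps: -71.4 kcal/mol, 21%; this step's class, 209 steps: -27.6 kcal/mol, 48%; a 1,5-electrocyclisation of a vinyldiazo compound to a 3H-pyrazole, 58 steps: -2.4 kcal/mol, 41%. A next step of this step's class has 9 points to allow for around the class's median: eight of ten or more of its steps keep within that. At the more reliable ωB97M-V/def2-TZVP the median reaction energy for the 1,5-electrocyclisation of a vinyldiazo compound to a 3H-pyrazole would be about -9 kcal/mol in place of -2.4 kcal/mol.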